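The bonds to be made stand in this step, `N#C[C:4]#[N+:7][O-:3].CSC1=CC(=O)[CH:5]=[CH:6]C1=O>>CSC1=CC(=O)[C@@H:5]2[O:3][N:7]=[C:4](C#N)[C@@H:6]2C1=O`: C4-C6 and O3-C5 are the two new bonds. On the left we have `N#C[C:4]#[N+:7][O-:3]`, where C4 carries the cyano group and is joined to N7, and N7 is joined to O3. Its partner, `CSC1=CC(=O)[CH:5]=[CH:6]C1=O`, is a six-membered ring with two carbonyl groups and a methylthio group, and C5 and C6 are the ring carbons of the double bond that bears no methylthio group. No atom leaves, and everything on the left ends up in the one product on the right. C6-C5 drops to a single bond. C4-N7, a triple bond as drawn on the left, stands as a double bond on the right. At the saddle point the reacting atoms form a ring of five atoms.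

As drawn, from left to right, this step is a 1,3-dipolar cycloaddition of a nitrile oxide to an alkene.

Three things are open for us. How high does this saddle point lie above the separated molecules? How far does that number differ from one level to another? And how much energy lies between the two sides of the step?

The saddle point and the minima on both sides are optimised at B3LYP-D3(BJ)/def2-SVP, and every other level is a single point on those geometries. The level is B3LYP-D3(BJ)/def2-SVP in the gas phase, the energies are given in electronic energy and a barrier is counted from the separated molecules, unless something else is named.

We begin with the shifts and sort the levels by basis set, starting with the level whose basis set stands alone on our board. From B3LYP-D3(BJ)/def2-SVP to B3LYP/6-31G(d)//B3LYP-D3(BJ)/def2-SVP the barrier, counted from the separated molecules, rises by 6.0 kcal/mol (this shift includes the effect of dropping the dispersion correction); both barriers are in electronic energy in the gas phase.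

Two levels share a second basis set, and we take them in turn. From B3LYP-D3(BJ)/def2-SVP to M06-2X/6-311+G(d,p)//B3LYP-D3(BJ)/def2-SVP the barrier, counted from the separated molecules, rises by 4.7 kcal/mol; both barriers are in electronic energy in the gas phase. Then, for the other of this pair, from B3LYP-D3(BJ)/def2-SVP to ωB97X-D/6-311+G(d,p)//B3LYP-D3(BJ)/def2-SVP the barrier, counted from the separated molecules, rises by 4.5 kcal/mol; both barriers are in electronic energy in the gas phase.

Two more levels share a third basis set. From B3LYP-D3(BJ)/def2-SVP to PBE0-D3(BJ)/def2-TZVP//B3LYP-D3(BJ)/def2-SVP the barrier, counted from the separated molecules, rises by 1.9 kcal/mol; both barriers are in electronic energy in the gas phase. The other of this pair completes the board: from B3LYP-D3(BJ)/def2-SVP to ωB97M-V/def2-TZVP//B3LYP-D3(BJ)/def2-SVP the barrier, counted from the separated molecules, rises by 3.3 kcal/mol; both barriers are in electronic energy in the gas phase.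

Now we write the heights themselves beside those shifts, in the same order. Our starting entry is a barrier of 9.3 kcal/mol in electronic energy above the separated molecules at B3LYP-D3(BJ)/def2-SVP in the gas phase. Beside it we write a barrier of 15.3 kcal/mol in electronic energy above the separated molecules at B3LYP/6-31G(d)//B3LYP-D3(BJ)/def2-SVP in the gas phase. Next comes a barrier of 14.0 kcal/mol in electronic energy above the separated molecules at M06-2X/6-311+G(d,p)//B3LYP-D3(BJ)/def2-SVP in the gas phase. The entry after that is a barrier of 13.8 kcal/mol in electronic energy above the separated molecules at ωB97X-D/6-311+G(d,p)//B3LYP-D3(BJ)/def2-SVP in the gas phase. The column goes on with a barrier of 11.2 kcal/mol in electronic energy above the separated molecules at PBE0-D3(BJ)/def2-TZVP//B3LYP-D3(BJ)/def2-SVP in the gas phase, and it closes with a barrier of 12.6 kcal/mol in electronic energy above the separated molecules at ωB97M-V/def2-TZVP//B3LYP-D3(BJ)/def2-SVP in the gas phase.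

That leaves our third question, the product set against the two reactants. The calculation puts the step at a reaction energy that comes to -31.2 kcal/mol in electronic energy between the separate, relaxed molecules of the two sides at B3LYP-D3(BJ)/def2-SVP in the gas phase. In the same order of levels, we write down a reaction energy that comes to -28.2 kcal/mol in electronic energy between the separate, relaxed molecules of the two sides at B3LYP/6-31G(d)//B3LYP-D3(BJ)/def2-SVP in the gas phase. Next to it goes a reaction energy that comes to -39.6 kcal/mol in electronic energy between the separate, relaxed molecules of the two sides at M06-2X/6-311+G(d,p)//B3LYP-D3(BJ)/def2-SVP in the gas phase. Then we have a reaction energy that comes to -37.5 kcal/mol in electronic energy between the separate, relaxed molecules of the two sides at ωB97X-D/6-311+G(d,p)//B3LYP-D3(BJ)/def2-SVP in the gas phase. The remaining two entries on the board are a reaction energy that comes to -36.4 kcal/mol in electronic energy between the separate, relaxed molecules of the two sides at PBE0-D3(BJ)/def2-TZVP//B3LYP-D3(BJ)/def2-SVP in the gas phase and a reaction energy that comes to -41.4 kcal/mol in electronic energy between the separate, relaxed molecules of the two sides at ωB97M-V/def2-TZVP//B3LYP-D3(BJ)/def2-SVP in the gas phase.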